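What barrier does the step `c1(c(OC)c(F)cc([c:4]1[O-:7])CC)C(=O)NC[C@@H]1CCCN1CC.C=C[CH2:8][Br:2]>>CCN1CCC[C@H]1CNC(c1c(OC)c(F)cc([c:4]1[O:7][CH2:8]C=C)CC)=O.[Br-:2]` have, and how long are its two changing bonds at the transition state?

The forecaster could see the structures, the bonds that change, the level and the medium, but it could see no number of the calculation. What happens here is a halide displacement at carbon by an aryloxide. As drawn, the substrate carries its negative charge on O7, which is bonded to the ring carbon C4, and the allyl bromide has C8 bonded to Br2 and to the vinyl group. O7-C8 forms and C8-Br2 breaks, which leaves bromide as the second product.

The forecaster reasoned that the attraction holding the two partners together would count against the step. It expected the spread of the charge on O7 into the ring to raise the barrier. It expected the fluoro group and the carbonyl-bearing ring position to reduce that charge further. The forecaster reasoned that bromide would be a good leaving group. The vinyl group next to C8 was expected to lower the barrier by overlap with the orbital developing there. The forecaster inferred a figure for the barrier from these opposing features.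

The forecaster reasoned that a displacement releasing energy would give a somewhat early transition state. It expected the stabilised oxygen nucleophile to temper this. It expected C8-Br2 to stretch beyond its normal length and O7-C8 to remain above its final length. It guessed a value for each of the two.

Behind both energies and geometries stands a neural network potential named OrbMol v2. The scale is gas-phase free energy (Grimme's treatment of low modes, at 298 K and 1 atm), from the complex of the two partners, unless said otherwise. The step has a barrier of 15.7 kcal/mol. The blind guess of 14.0 kcal/mol for the barrier turned out 1.7 kcal/mol too low. The path was traced from a single initial conformer.

The geometry around C8 shows an angle O7-C8-Br2 of 163° at the saddle. Wiberg bond orders and charges come from GFN2-xTB. The two changing bonds stand at a bond order of 0.27 for O7-C8 at the saddle and a bond order of 0.47 for C8-Br2. The bond to the ring shows a bond order of 1.29 for C4-O7. On the charges, the substrate has given up charge at the transition state, and the allyl bromide has taken up charge at the transition state.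

Now the lengths. The leaving side has C8-Br2 at 1.97 Å at the path's start and C8-Br2 measuring 2.48 Å at the transition state. The forecast of 2.36 Å for C8-Br2 lay 0.12 Å too short. The oxygen side has O7-C8 of length 1.45 Å at the product end and O7-C8 measuring 2.08 Å at the saddle point. The guess of 2.03 Å for O7-C8 ended up 0.05 Å too short. The potential approximates ωB97M-V/def2-TZVPD.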